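`C[N+:8](=[CH2:6])[N-:2]C(=O)C(F)(F)F.COC[CH:1]=[CH2:9]>>COC[C@@H:1]1[CH2:6][N:8](C)[N:2](C(=O)C(F)(F)F)[CH2:9]1`

`C[N+:8](=[CH2:6])[N-:2]C(=O)C(F)(F)F.COC(=O)[CH:1]=[CH2:9]>>COC(=O)[C@H:1]1[CH2:6][N:8](C)[N:2](C(=O)C(F)(F)F)[CH2:9]1`

The two reactions shown share their class: either one, taken from left to right as drawn, is a 1,3-dipolar cycloaddition of an azomethine imine to an alkene.

Both reactions have the same dipole on the left-hand side, `C[N+:8](=[CH2:6])[N-:2]C(=O)C(F)(F)F`, in which C6, N8 and N2 form a chain. C6 is a methylene end, doubly bonded to N8; N8 bears a methyl group and a formal positive charge; N2 bears a trifluoroacetyl group and a formal negative charge. Beside the dipole stands an alkene with the double bond C1-C9 and with C9 as its methylene end: `COC[CH:1]=[CH2:9]` in the methoxymethyl member and `COC(=O)[CH:1]=[CH2:9]` in the methoxycarbonyl member. The right-hand side of each reaction is a single molecule with a five-membered ring of C1, C6, N8, N2 and C9: `COC[C@@H:1]1[CH2:6][N:8](C)[N:2](C(=O)C(F)(F)F)[CH2:9]1` for the methoxymethyl member and `COC(=O)[C@H:1]1[CH2:6][N:8](C)[N:2](C(=O)C(F)(F)F)[CH2:9]1` for the methoxycarbonyl member. In both reactions, C6-C1 and N2-C9 are new bonds. C6-N8 drops to a single bond, and C1-C9 drops to a single bond. The formal charges on N8 and N2 are gone on the right-hand side. The group that changes stands directly on C1, an atom whose bonds change. On the left-hand side, it sits on the alkene carbon C1; on the right-hand side, it sits on the ring atom C1, between C6 and C9. In the methoxymethyl member, a methylene carbon bearing a methoxy group is bonded to C1; in the methoxycarbonyl member, a carbonyl carbon bearing a methoxy group is bonded to C1.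

The reaction energies compared are electronic ones, for the gas phase; the same structures, those optimised at B3LYP-D3(BJ)/def2-SVP, are used at both levels; two reaction energies within 1.0 kcal/mol of each other are too close to call; otherwise the more negative one is named as the lower; for both members the reaction energy is taken between the separate, relaxed molecules of the two sides, right-hand side less left-hand side. For the reaction energy at M06-2X/def2-TZVP the calculation returns -44.4 kcal/mol for the methoxymethyl member and -43.5 kcal/mol for the methoxycarbonyl member, 0.9 kcal/mol from each other: no lower member is named. The methoxymethyl member's reaction energy at ωB97M-V/def2-TZVP amounts to -47.3 kcal/mol, the methoxycarbonyl member's to -45.9 kcal/mol; the methoxymethyl member's reaction energy is the lower of the two, by 1.4 kcal/mol. On paper, the methoxycarbonyl member's reaction forwards and the methoxymethyl member's backwards add up to an exchange, whose energy is the methoxycarbonyl member's reaction energy less the methoxymethyl member's. Putting ωB97M-V/def2-TZVP in place of M06-2X/def2-TZVP shifts the methoxymethyl member's reaction energy by -2.9 kcal/mol and the methoxycarbonyl member's by -2.4 kcal/mol: the difference goes from +0.9 kcal/mol to +1.4 kcal/mol, a change of 0.5 kcal/mol. From 303 reactions of this class 288 pairs were formed and counted: by size, reaction energies shift by 2.9 kcal/mol in the median and differences change by 0.2 kcal/mol; eight in ten differences change by no more than 0.5 kcal/mol; a lower member can be named at M06-2X/def2-TZVP in 196 pairs: at ωB97M-V/def2-TZVP the same member is lower in 187, the other in none, and the call is too close in 9; this pair is one of the pairs counted for the class. In the case of one more pair from this class, take the difference as it stands at M06-2X/def2-TZVP and use that value at ωB97M-V/def2-TZVP: eight pairs out of ten stay within 0.5 kcal/mol; the lower member stays the lower in 187 of 196 pairs that can be ranked; single reaction energies are shifted at least twice as much, 2.9 kcal/mol against 0.2 kcal/mol in the median; the 0.5 kcal/mol reflects how the differences scatter, not how accurate either level is. Held against that rule, this pair's difference changes by 0.5 kcal/mol, within the rule's 0.5 kcal/mol; at M06-2X/def2-TZVP no lower member can be named, while at ωB97M-V/def2-TZVP the methoxymethyl member lies lower.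

How often such an estimate holds was counted on some computed cases of the class; for further cases it may hold less often.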